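I start with the groups in the drawing: `COC(=O)[C:1]1=[C:3](Cl)[CH2:6][C:9](=[O:5])[CH2:8]1>>COC(=O)[C:1]([C:3](Cl)=[CH2:6])=[CH2:8].[C-:9]#[O+:5]`. C1 carries the ester group. C3 carries the chlorine. These two atoms share the ring double bond. C6 is a methylene carbon next to C3. C8 is a methylene carbon next to C1. Both methylene carbons are bonded to C9, and C9 is the ketone carbon that bears O5. The ring of the reactant has five atoms. I count them to be safe: C1, C3, C6, C9, C8.

On the right side of the arrow the ring is gone. C9 and O5 stand alone as carbon monoxide. The rest is an open chain, with the ester group on C1 and the chlorine on C3. So C6-C9 breaks and C8-C9 breaks. No new connection appears between any two atoms. The remainder is bookkeeping of bond orders. C6-C3 rises to a double bond. C1-C8 rises to a double bond. C3-C1 drops to a single bond. C9-O5 goes from the double bond of the ketone to the triple bond of carbon monoxide. I now have the whole ledger of changes.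

As drawn, from left to right, this step is a cheletropic loss of carbon monoxide from a cyclic ketone to a diene.

Before any number, I take up what the forecaster reasoned from these structures. The forecaster reasoned that no intermediate had room to appear. It argued that C9 would already be carbon monoxide once detached from both ring carbons. It concluded that the path should run in one stage through a single transition state.

I turn to its thoughts on the cost. The forecaster argued that two strong carbon-carbon bonds would have to stretch at once against the gain in conjugation of the forming diene. It thought the stability of leaving carbon monoxide should soften that cost somewhat.

Then the sequence. The forecaster expected C6-C9 to lengthen ahead of C8-C9. It reasoned that a delocalized system would then run over C6, C3 and C1 with the ester at its end. It judged the opposite order poorer, with the ester on the middle carbon. It thought the chlorine on C3 could also lend some help at the loosening C6 end.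

Last, the position of the saddle point. The forecaster assumed that bond breaking would outweigh the gain in conjugation. It concluded that the transition state should be central, neither reactant-like nor product-like.

Now I walk the path from the reactant end. What follows is electronic energy at B3LYP-D3(BJ)/def2-SVP in the gas phase wherever nothing else is named, with each barrier counted from the minimum at the reactant end of the path. By bond order is meant the Wiberg bond order in the IAO basis, by charge the IAO charge. My eye goes to the two bonds at C9, the ones that break. 3% into the stretch of the path in which the bonds change, the electronic energy at B3LYP-D3(BJ)/def2-SVP in the gas phase stands at 18.3 kcal/mol above the minimum at the reactant end of the path; C6-C9 is 1.63 Å long (bond order 0.88), C8-C9 is 1.56 Å long (0.93).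

Next comes the top of the climb. Where does the transition state lie? The transition state lies at 55% of the stretch of the path in which the bonds change. How high does it stand? The calculation puts the climb at a 55.7 kcal/mol barrier in electronic energy above the minimum at the reactant end of the path at B3LYP-D3(BJ)/def2-SVP in the gas phase. Beside it stands a 57.0 kcal/mol barrier in electronic energy above the minimum at the reactant end of the path at ωB97M-V/def2-TZVP//B3LYP-D3(BJ)/def2-SVP in the gas phase. On the height, the blind forecast of 44.0 kcal/mol for the barrier in electronic energy above the minimum at the reactant end of the path at B3LYP-D3(BJ)/def2-SVP in the gas phase was 11.7 kcal/mol too low. The blind forecast that the path would run in one stage holds: the path runs in one stage. The position comes next: the forecast that the transition state would be central does not hold: judged by how far the bond changes have come, the transition state is late.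

Now the two bonds at C9 again, one against the other. C6-C9 reaches half of its change at 45% of the stretch of the path in which the bonds change, and C8-C9 reaches half of its change at 52% of that stretch. The blind forecast that C6-C9 would change before C8-C9 along the path has the numbers leaning for it: they put C6-C9 ahead, though not by enough on every measure for a firm call.

I look at the same two bonds once more, on the way down from the transition state. 73% into the stretch of the path in which the bonds change, the electronic energy at B3LYP-D3(BJ)/def2-SVP in the gas phase stands at 51.2 kcal/mol above the minimum at the reactant end of the path; C6-C9 is 2.43 Å long (bond order 0.15), C8-C9 is 2.30 Å long (0.19). The point at 73% of that stretch is not the path's end: its energy stands 20.8 kcal/mol above the minimum at the product end of the path. The step carries a reaction energy in electronic energy between the minima at the two ends of the path at B3LYP-D3(BJ)/def2-SVP in the gas phase that comes to 30.4 kcal/mol. This step's reaction energy is better taken from ωB97M-V/def2-TZVP, which on the same geometries gives +25.1 kcal/mol.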